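`CC(C)O/[C:8]([CH:1]=[CH2:4])=[CH:2]/[CH:7]=[C:5]=O`

Two groups stand out in the drawing: an isopropoxy group on C8 and, at the other end of the chain, an oxygen doubly bonded to the ketene carbon C5: `CC(C)O/[C:8]([CH:1]=[CH2:4])=[CH:2]/[CH:7]=[C:5]=O>>CC(C)O[C:8]1=[CH:1][CH2:4][C:5](=O)[CH:7]=[CH:2]1`.

The step drawn here, read from left to right, is a six-electron ring closure of a dienylketene to a cyclohexa-2,4-dienone.

The reactant `[CH2:4]=[CH:1]/[C:8](=[CH:2]\[CH:7]=[C:5]=O)OC(C)C` is an open chain of six carbons, running C4, C1, C8, C2, C7, C5, with the ketene oxygen beyond C5. Double bonds join C4 to C1, C8 to C2 and C7 to C5, and a further double bond joins C5 to its oxygen. C4 is a methylene end with two hydrogens and no other group; C1, C2 and C7 carry one hydrogen each, and C5 carries none. The product `CC(C)O[C:8]1=[CH:1][CH2:4][C:5](=O)[CH:7]=[CH:2]1` is a six-membered carbon ring with one ketone group. The new bond is C5-C4, between the two ends of the chain; it closes the ring, and no bond is lost. C5 is now a ketone carbon between C4 and C7, and C4 a ring methylene between C1 and C5. C7-C2 rises to a double bond, and C8-C1 rises to a double bond. C5-C7 drops to a single bond, C2-C8 drops to a single bond, and C1-C4 drops to a single bond.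

The comparison is of electronic energies in the gas phase; one set of geometries, optimised at B3LYP-D3(BJ)/def2-SVP, serves both levels; a reaction energy is the difference between the reactant and the product, each at its lowest located minimum.

From B3LYP-D3(BJ)/def2-SVP to B3LYP-D3(BJ)/def2-TZVP this step's reaction energy goes from -27.0 kcal/mol to -24.7 kcal/mol; that is a shift of +2.3 kcal/mol.

Over 127 counted steps of this class, the shift has a median of +3.3 kcal/mol, eight of ten from +2.5 kcal/mol to +4.2 kcal/mol; this step, one of those counted, lies under that span.

Given a further step of the class, its reaction energy at B3LYP-D3(BJ)/def2-SVP plus 3.3 kcal/mol stands for the one at B3LYP-D3(BJ)/def2-TZVP; the margin is 0.9 kcal/mol, as far as that span reaches from the median; the margin tells how well the one level can stand in for the other in this class, not how accurate either is.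

On this step: -27.0 kcal/mol plus 3.3 kcal/mol gives -23.7 kcal/mol, where B3LYP-D3(BJ)/def2-TZVP gives -24.7 kcal/mol, 1.0 kcal/mol away, outside the margin.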